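Take the two partners as drawn. In `CCC[C:4]#[N+:9][S-:6]` a propyl group sits on C4, C4 is triple-bonded to the positively charged N9, and S6, bonded to N9, carries the negative charge. In `C/[N:5]=[CH:1]/CC(F)(F)F` a methyl group sits on N5, while C1 bears one hydrogen and a methylene that carries the trifluoromethyl group. The whole step reads `CCC[C:4]#[N+:9][S-:6].C/[N:5]=[CH:1]/CC(F)(F)F>>CCC[C:4]1=[N:9][S:6][N:5](C)[C@@H:1]1CC(F)(F)F`. As drawn, from left to right, this step is a 1,3-dipolar cycloaddition of a nitrile sulfide to an imine. This way round is one of two ways in which these two partners could add; calculation alone does not settle which way such partners take in an experiment.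

The product `CCC[C:4]1=[N:9][S:6][N:5](C)[C@@H:1]1CC(F)(F)F` holds a five-membered ring. Two bonds form, C4-C1 and S6-N5. C4-N9 drops to a double bond, and C1-N5 drops to a single bond. C1 carries four different substituents in the product as drawn.

How high is the saddle point between these partners and that ring? And is its height one number, or does the answer depend on the kind of energy quoted? One convention comes first: unless something else is named, barriers are counted from the separated molecules and given in electronic energy, in the gas phase, at ωB97M-V/def2-TZVP//B3LYP-D3(BJ)/def2-SVP. The step has a barrier that comes to 16.9 kcal/mol in electronic energy above the separated molecules at ωB97M-V/def2-TZVP//B3LYP-D3(BJ)/def2-SVP in the gas phase.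

The bare electronic energy is only the starting point of a series of corrections. With the zero-point term comes a barrier that comes to 17.7 kcal/mol in electronic energy with zero-point energy above the separated molecules at ωB97M-V/def2-TZVP//B3LYP-D3(BJ)/def2-SVP in the gas phase. The vibrational terms come from the frequency calculation, and going from electronic energy to electronic energy with zero-point energy at B3LYP-D3(BJ)/def2-SVP in the gas phase moves the barrier, counted from the separated molecules, by 0.8 kcal/mol: the two values count as about the same. The next kind along the series brings a barrier that comes to 17.3 kcal/mol in enthalpy above the separated molecules at ωB97M-V/def2-TZVP//B3LYP-D3(BJ)/def2-SVP in the gas phase. In the same way, going from electronic energy to enthalpy at B3LYP-D3(BJ)/def2-SVP in the gas phase moves the barrier, counted from the separated molecules, by 0.4 kcal/mol: the two values count as about the same.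

The free energy of activation is the difference in Gibbs free energy between the saddle point and the separated reactants at a given temperature and standard state. For this step the calculation finds a barrier that comes to 30.1 kcal/mol in free energy (harmonic, 1 atm) above the separated molecules at ωB97M-V/def2-TZVP//B3LYP-D3(BJ)/def2-SVP in the gas phase. Going from electronic energy to free energy (harmonic, 1 atm) at B3LYP-D3(BJ)/def2-SVP in the gas phase raises the barrier, counted from the separated molecules, by 13.2 kcal/mol.

What happens when the treatment of the low vibrational modes changes? The answer is a barrier that comes to 31.4 kcal/mol in free energy (low modes after Grimme, 1 atm) above the separated molecules at ωB97M-V/def2-TZVP//B3LYP-D3(BJ)/def2-SVP in the gas phase. Going from electronic energy to free energy (low modes after Grimme, 1 atm) at B3LYP-D3(BJ)/def2-SVP in the gas phase raises the barrier, counted from the separated molecules, by 14.5 kcal/mol.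

The standard state remains as the final choice, and it applies to each of the two treatments. With the harmonic treatment, the change of standard state brings a barrier that comes to 28.2 kcal/mol in free energy (harmonic, 1 M) above the separated molecules at ωB97M-V/def2-TZVP//B3LYP-D3(BJ)/def2-SVP in the gas phase. With the treatment after Grimme, it brings a barrier that comes to 29.6 kcal/mol in free energy (low modes after Grimme, 1 M) above the separated molecules at ωB97M-V/def2-TZVP//B3LYP-D3(BJ)/def2-SVP in the gas phase.

Where does the step lead? The geometry level finds a reaction energy of -18.1 kcal/mol in electronic energy between the minima at the two ends of the path at B3LYP-D3(BJ)/def2-SVP in the gas phase. The path ends with a reaction energy of -28.6 kcal/mol in electronic energy between the minima at the two ends of the path at ωB97M-V/def2-TZVP//B3LYP-D3(BJ)/def2-SVP in the gas phase.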